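`N#C[C:3]#[C:4][CH2:6][B:2]1OCCO1.FC(F)(F)[CH:9]=[O:1]`

A ring of six atoms, C3, C4, C6, B2, O1 and C9, carries the bond changes of the step `N#C[C:3]#[C:4][CH2:6][B:2]1OCCO1.FC(F)(F)[CH:9]=[O:1]>>N#C[C:3](=[C:4]=[CH2:6])[C@H:9](C(F)(F)F)[O:1][B:2]1OCCO1`. The step drawn here, read from left to right, is a propargylboration of an aldehyde, in which the far end of the triple bond takes the carbonyl carbon over a ring of six. Read from the drawing, the new bonds are C3-C9 and B2-O1, and C6-B2 breaks. C3-C4 drops from a triple to a double bond, C4-C6 rises to a double bond and O1-C9 drops to a single bond. The cyano group stays on C3, the trifluoromethyl group stays on C9, and the five-membered ring with its two oxygen atoms stays intact from the left side to the right.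

How high is the barrier of this step? And how far does that height depend on the kind of energy quoted and on the method used? All the numbers that answer these questions belong to one and the same saddle point. What follows is electronic energy at ωB97M-V/def2-TZVP on geometries from B3LYP-D3(BJ)/def2-SVP in the gas phase, with each barrier counted from the separated molecules, wherever nothing else is named. The calculation assigns the step a barrier that comes to 14.0 kcal/mol in electronic energy above the separated molecules at ωB97M-V/def2-TZVP//B3LYP-D3(BJ)/def2-SVP in the gas phase.

Which way does the number move when the bare electronic energy gives way to other kinds of energy? Zero-point energy comes first, and the step then has a barrier that comes to 14.8 kcal/mol in electronic energy with zero-point energy above the separated molecules at ωB97M-V/def2-TZVP//B3LYP-D3(BJ)/def2-SVP in the gas phase. Enthalpy is the next kind, with a barrier that comes to 13.8 kcal/mol in enthalpy above the separated molecules at ωB97M-V/def2-TZVP//B3LYP-D3(BJ)/def2-SVP in the gas phase. The next stage brings a barrier that comes to 30.6 kcal/mol in free energy (harmonic, 1 atm) above the separated molecules at ωB97M-V/def2-TZVP//B3LYP-D3(BJ)/def2-SVP in the gas phase. A different treatment of the low modes yields a barrier that comes to 30.1 kcal/mol in free energy (low modes after Grimme, 1 atm) above the separated molecules at ωB97M-V/def2-TZVP//B3LYP-D3(BJ)/def2-SVP in the gas phase.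

One choice remains among the kinds of energy. A standard state is the reference concentration or pressure at which every dissolved species is counted when its free energy is quoted. The change of standard state gives a barrier that comes to 28.7 kcal/mol in free energy (harmonic, 1 M) above the separated molecules at ωB97M-V/def2-TZVP//B3LYP-D3(BJ)/def2-SVP in the gas phase. With the low modes treated as before, the step has a barrier that comes to 28.2 kcal/mol in free energy (low modes after Grimme, 1 M) above the separated molecules at ωB97M-V/def2-TZVP//B3LYP-D3(BJ)/def2-SVP in the gas phase.

The method is a separate question. What happens to the number when the structures stay fixed and only the level of the single-point energy changes? The barrier in electronic energy above the separated molecules in the gas phase, always with the saddle point and the minima on both sides as optimised at B3LYP-D3(BJ)/def2-SVP, comes to 7.4 kcal/mol at B3LYP-D3(BJ)/def2-SVP, 14.4 kcal/mol at B3LYP-D3(BJ)/def2-TZVP, 7.0 kcal/mol at M06-2X/6-31G(d), 5.4 kcal/mol at PBE0-D3(BJ)/def2-SVP and 14.0 kcal/mol at ωB97M-V/def2-TZVP. Three of these values can also be read as shifts from the level that produced the geometries. In the first case, set against B3LYP-D3(BJ)/def2-SVP, B3LYP-D3(BJ)/def2-TZVP//B3LYP-D3(BJ)/def2-SVP raises the barrier, counted from the separated molecules, by 7.0 kcal/mol; both barriers are in electronic energy in the gas phase. In the second, set against B3LYP-D3(BJ)/def2-SVP, M06-2X/6-31G(d)//B3LYP-D3(BJ)/def2-SVP moves the barrier, counted from the separated molecules, by 0.4 kcal/mol: the two values count as about the same; both barriers are in electronic energy in the gas phase. In the third, set against B3LYP-D3(BJ)/def2-SVP, PBE0-D3(BJ)/def2-SVP//B3LYP-D3(BJ)/def2-SVP lowers the barrier, counted from the separated molecules, by 2.0 kcal/mol; both barriers are in electronic energy in the gas phase.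

Where does the step lead? The path shows a -33.6 kcal/mol reaction energy in electronic energy between the minima at the two ends of the path at B3LYP-D3(BJ)/def2-SVP in the gas phase. It also shows a -34.6 kcal/mol reaction energy in electronic energy between the minima at the two ends of the path at ωB97M-V/def2-TZVP//B3LYP-D3(BJ)/def2-SVP in the gas phase.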